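`CC[C:7](=[O:6])/[C:3](F)=[C:9](/C)[O:5][SiH:4](C)C>>CC/[C:7]([O:6][SiH:4](C)C)=[C:3](\F)[C:9](C)=[O:5]`

`CC[C:7](=[O:6])/[C:3](C(F)F)=[C:9](/C)[O:5][SiH:4](C)C>>CC/[C:7]([O:6][SiH:4](C)C)=[C:3](\C(F)F)[C:9](C)=[O:5]`

As drawn, from left to right, either reaction is a 1,5-shift of a silyl group between the two oxygens of a silyl enol ether of a 1,3-dicarbonyl compound.

The fluoro member and the difluoromethyl member share one framework: a chain of five atoms, O5, C9, C3, C7 and O6, with a dimethylsilyl group on O5. C9 bears a methyl group and is double-bonded to C3; C7 bears an ethyl group and is double-bonded to O6. In both, O6-Si4 forms and O5-Si4 breaks. Along the chain, C7-C3 rises to a double bond and C9-O5 rises to a double bond, while O6-C7 drops to a single bond and C3-C9 drops to a single bond. The one group that is changed stands on C3: the fluoro member has a fluorine atom there, the difluoromethyl member a difluoromethyl group, bonded through its carbon. C3 is an atom whose two chain bonds both change in the drawing. It is bonded directly to C7 and C9, the carbons that carry the two oxygens, and it has no bond to O5, O6 or Si4. In each product the silyl group stands on O6, C7 keeps the ethyl group, and C9, with O5 and its methyl group, is a methyl ketone attached to C3.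

The geometries come from the gas phase for both media; both members' barriers are counted from the reactant at its lowest located minimum; the barriers are given in electronic energy, all of them at B3LYP-D3(BJ)/def2-SVP; at 1.0 kcal/mol or less a gap counts as too close to call.

The fluoro member comes to a barrier of 9.6 kcal/mol in the gas phase, the difluoromethyl member to one of 5.7 kcal/mol; between the two lies a gap of 3.9 kcal/mol, the difluoromethyl member being the lower.

For the fluoro member the barrier in a conductor-like polarizable continuum model of toluene is 9.2 kcal/mol, for the difluoromethyl member it is 6.5 kcal/mol: the difluoromethyl member has the lower barrier, by 2.7 kcal/mol.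

Between the gas phase and the conductor-like model of toluene the two barriers move by -0.4 kcal/mol (the fluoro member) and +0.8 kcal/mol (the difluoromethyl member); the gap, the difluoromethyl member's barrier less the fluoro member's, goes from -3.9 kcal/mol to -2.7 kcal/mol: a move of 1.2 kcal/mol.

For the 42 pairs counted in this class, which 51 reactions make up, by size, the median move is 0.5 kcal/mol for a barrier and 0.1 kcal/mol for a gap, and eight gaps of ten move by 0.4 kcal/mol or less; among the 16 pairs with a called gap in the gas phase the order is the same in the conductor-like model of toluene for 14, the other way round for none and too close to call for 2; this pair is one of those counted.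

For a further pair of this class, the gap in the conductor-like model of toluene is usually found within 0.4 kcal/mol of the gap in the gas phase; a single barrier is another matter: its median move, 0.5 kcal/mol, is at least twice the gap's, 0.1 kcal/mol; the 0.4 kcal/mol comes from the spread of the gaps' moves and says nothing of the error of the continuum model.

This pair's gap moves by 1.2 kcal/mol, beyond the allowance of 0.4 kcal/mol; and the order stands: the lower barrier is the difluoromethyl member's in the gas phase and in the conductor-like model of toluene.

How often such an estimate holds was counted on some computed cases of the class; for further cases it may hold less often.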